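Which ring of atoms carries the bonds that change in `N[C:1](O)=[O:4].C[CH2:5][C:8](C)(O)[OH:6]>>C[CH2:5][C:1](N)(O)[OH:4].C[C:8](O)=[O:6]`? The class of this step gathers steps that start from two molecules, drawn from a public data set and recomputed at one level, in each of which, as here, a carbon-carbon bond forms, a hydrogen-oxygen bond forms, a carbon-carbon bond breaks, a hydrogen-oxygen bond breaks, a carbon-oxygen single bond becomes a double bond and a carbon-oxygen double bond becomes a single bond. In the steps of one class the same bonds change and the same ones share an atom; the members have at most 10 non-hydrogen atoms.

At the saddle point the reacting atoms form a ring of six: C1, C5, C8, O6, H6 and O4, in that order.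

Which molecules bring these atoms? One is carbamic acid, `N[C:1](O)=[O:4]`. Its carbonyl carbon C1 bears an amino group and a hydroxyl group and is double-bonded to O4. The other is a diol with both hydroxyl groups on one carbon, `C[CH2:5][C:8](C)(O)[OH:6]`. That carbon, C8, bears a methyl group, a plain hydroxyl group, the hydroxyl oxygen O6 with its hydrogen H6, and the methylene carbon C5, which carries a methyl group of its own.

What happens to the carbon skeleton? C5-C8 breaks and C1-C5 forms, so the ethyl group passes from C8 to C1.

Where does the hydrogen go? H6 starts on the diol's oxygen O6 and ends on the acid's oxygen O4: O6-H6 breaks and O4-H6 forms.

What becomes of the two carbon-oxygen bonds of the ring? C8-O6 rises to a double bond, and C1-O4 drops to a single bond.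

What is new in the products? In `C[CH2:5][C:1](N)(O)[OH:4]`, C1 is a saturated carbon bearing the ethyl group, the amino group and two hydroxyl groups, one of them the new O4-H6. In acetic acid, `C[C:8](=[O:6])O`, C8 is a carboxyl carbon bearing a methyl group and a hydroxyl group, with O6 as its carbonyl oxygen.

The two barriers told here count from the separated molecules; in this class two molecules meet at the saddle point; all at B3LYP-D3(BJ)/def2-SVP, geometries and harmonic frequencies too, as ideal gases at 298.15 K and 1 atm each. From electronic to Gibbs free energy a barrier adds three changes: zero-point energy, thermal enthalpy, and entropy times minus the temperature. +12.7 kcal/mol: that is the correction of this step, whose barrier is 59.7 kcal/mol in electronic energy and 72.4 kcal/mol in free energy. By itself the entropy term is +13.8 kcal/mol: two molecules that moved freely are one unit at the saddle point, and that motion is now vibration. Counted over 109 of the class's steps, the correction has a median of +10.8 kcal/mol; the middle four fifths reach from +9.4 kcal/mol to +12.7 kcal/mol; the step told here lies at the upper end of that range. With only the electronic barrier of a further step in hand: add 10.8 kcal/mol, keep 1.9 kcal/mol as margin; at least four of five counted steps lay inside. This step's own sum, 70.5 kcal/mol, misses the computed 72.4 kcal/mol by 1.9 kcal/mol: inside the margin. On the same geometries the more reliable ωB97M-V/def2-TZVP gives this step an electronic barrier of 73.3 kcal/mol.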